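The bonds at stake stand in the reaction as drawn, `COC(=O)[C@:2]12[C@@](C)(C(F)(F)F)C[C@H:6]([CH:4]=[CH:7]1)[O:3][C:1]2=O>>COC(=O)[C:2]1=[CH:7][CH:4]=[CH:6]C[C@]1(C)C(F)(F)F.O=[C:1]=[O:3]`: C2-C1 and C6-O3 break, while C2-C7, C4-C6 and O3-C1 each rise to a double bond and C7-C4 drops to a single bond. The step drawn here, read from left to right, is a retro-Diels-Alder loss of carbon dioxide from the bicyclic adduct of a 2-pyrone and an alkene. The reactant, `COC(=O)[C@@:2]12[CH:7]=[CH:4][C@@H:6](C[C@]1(C)C(F)(F)F)[O:3][C:1]2=O`, is a bridged lactone. C2 and C6 are its bridgeheads, linked by three bridges of two atoms each: C1 with O3, C7 with C4, and a pair of unlabelled carbons. C1 is the lactone carbonyl carbon, bonded directly to C2 and through O3 to C6. C7 and C4 hold the one carbon-carbon double bond of the reactant, and each of them bears a hydrogen. C2 carries the methyl ester group, and C6 carries a hydrogen. Next to C2 stands a quaternary carbon with a methyl and a trifluoromethyl group. One product, `COC(=O)[C:2]1=[CH:7][CH:4]=[CH:6]C[C@]1(C)C(F)(F)F`, is a cyclohexadiene in which the diene unit runs through C2, C7, C4 and C6, with the methyl ester group at its C2 end. The other product, `O=[C:1]=[O:3]`, is carbon dioxide, built from C1, O3 and the lactone's carbonyl oxygen. The transition state has the s-cis shape: the oxygen of the non-reacting carbonyl group on C2 stands on the same side of its bond to C2 as the forming double bond C2-C7. A single level serves throughout, B3LYP-D3(BJ)/def2-SVP in the gas phase, for geometries and harmonic frequencies too; both reaction energies are taken between the separate, relaxed molecules of the two sides, the reactant side's energy being taken off the product side's; in this class one molecule becomes two. The electronic reaction energy of this step, -10.3 kcal/mol, becomes -13.3 kcal/mol with zero-point energy: the correction amounts to -3.0 kcal/mol. Every vibration keeps some energy even at absolute zero, its zero-point energy; one molecule ends as two, so some vibrations have turned into free motion, and the product side holds less zero-point energy. Over all 8,144 computed steps in which one molecule becomes two, whatever their class, none larger than 24 non-hydrogen atoms, the middle one of the corrections is -3.8 kcal/mol; four in five stay between -5.0 kcal/mol and -2.4 kcal/mol; without a class to go by, the estimate is the electronic reaction energy less 3.8 kcal/mol, give or take 1.4 kcal/mol. For the 384 steps counted in this class alone the correction has a median of -3.6 kcal/mol and spans -3.8 kcal/mol to -3.1 kcal/mol in four cases of five; the step told here stands over that range. The class's rule gives a further step's reaction energy with zero-point energy as its electronic reaction energy less 3.6 kcal/mol, give or take 0.5 kcal/mol, that range's farthest reach from its median; the two margins come from how far the corrections scatter; the error of the level itself is in neither. For this step the count of molecules alone leads to -14.1 kcal/mol, the calculation to -13.3 kcal/mol: a gap of 0.8 kcal/mol, inside the count's margin of 1.4 kcal/mol. Worked with the class's median, -10.3 kcal/mol less 3.6 kcal/mol comes to -13.9 kcal/mol, 0.6 kcal/mol from the computed -13.3 kcal/mol, outside the class's margin of 0.5 kcal/mol; of the two the class's rule lands nearer.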